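Right, let us put the step on the board and read it slowly: `CCC[C@@:5]([CH2:4]CC)([O-:8])[C:6](C)=[O:3]>>CCC[C:5](=[O:8])[C@:6](C)([CH2:4]CC)[O-:3]`. Start on the left. C5 carries the oxygen O8 with its negative charge, and it carries two propyl chains. The two chains are alike as drawn, and the label C4 marks the methylene carbon of the one that moves. Next door stands C6, with a methyl group and the carbonyl oxygen O3. So C5 has four neighbours and C6 has three.

Now the right-hand side. C4 and its chain sit on C6, which also keeps its methyl group and holds O3, and the negative charge now stands on O3. C5 keeps the other propyl chain and holds O8 as a carbonyl oxygen. C5 and C6 stay joined on both sides of the arrow, and the neighbour count has swapped: three on C5, four on C6.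

The step drawn here, read from left to right, is an alpha-ketol rearrangement of an alkoxide, a carbon group passing from the carbinol carbon to the carbonyl carbon.

Let us write down what the drawing demands of the bonds. C4-C6 is the new bond, and C5-C4 is lost. O8-C5 rises to a double bond. C6-O3 drops to a single bond. Each side carries one negative charge, so the charge changes its address and its amount stays the same.

We need our terms on the board too: energies are given in electronic energy at B3LYP-D3(BJ)/ma-def2-SVP (with p functions on hydrogen) in a conductor-like polarizable continuum model of water, unless something else is named, and a barrier is counted from the minimum at the reactant end of the path; the geometries were optimised in that medium too. One more convention: bond orders are Wiberg bond orders in the IAO basis.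

With C4 as our atom to watch, we can walk along the path. Where does the transition state lie? The transition state lies at 47% of the stretch of the path in which the bonds change. Look at C4 there, standing between C5 and C6: 47% into the stretch of the path in which the bonds change, the electronic energy at B3LYP-D3(BJ)/ma-def2-SVP (with p functions on hydrogen) in a conductor-like polarizable continuum model of water stands at 18.0 kcal/mol above the minimum at the reactant end of the path; C4-C6 is 2.16 Å long (bond order 0.33), C5-C4 is 2.16 Å long (0.35).

How high is that pass? The calculation gives a barrier of 18.0 kcal/mol in electronic energy above the minimum at the reactant end of the path at B3LYP-D3(BJ)/ma-def2-SVP (with p functions on hydrogen) in a conductor-like polarizable continuum model of water. Right beside it stands a barrier of 22.2 kcal/mol in electronic energy above the minimum at the reactant end of the path at ωB97M-V/def2-TZVP//B3LYP-D3(BJ)/ma-def2-SVP (with p functions on hydrogen) in a conductor-like polarizable continuum model of water.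

How far through their change do C4-C6 and C5-C4 stand at the transition state? The two forming and breaking bonds have made 47% of their change in bond order at the transition state, on average: by that measure (under 40% early, over 60% late) it is central; where it lies on the way, in per cent of the stretch, is another measure.

The path runs in one stage. We keep our eyes on C4, on its way from C5 to C6: 98% into the stretch of the path in which the bonds change, the electronic energy at B3LYP-D3(BJ)/ma-def2-SVP (with p functions on hydrogen) in a conductor-like polarizable continuum model of water stands at 2.8 kcal/mol above the minimum at the reactant end of the path; C4-C6 is 1.62 Å long (bond order 0.88), C5-C4 is 2.36 Å long (0.04).

The point at 98% of that stretch is not the path's end: its energy stands 5.6 kcal/mol above the minimum at the product end of the path. The step shows a reaction energy of -2.8 kcal/mol in electronic energy between the minima at the two ends of the path at B3LYP-D3(BJ)/ma-def2-SVP (with p functions on hydrogen) in a conductor-like polarizable continuum model of water.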